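In `O=S(=O)(c1ccccc1)[CH:5]=[N+:6]=[N-:2].CO[C:7]#[CH:9]>>CO[C:7]1=[CH:9][C@H:5](S(=O)(=O)c2ccccc2)[N:6]=[N:2]1` the bonds to make are C5-C9 and N2-C7, and nothing is broken outright: C5-N6 drops to a single bond and C9-C7 goes from a triple to a double bond. The step drawn here, read from left to right, is a 1,3-dipolar cycloaddition of a diazo compound to an alkyne.

Take the diazo compound, `O=S(=O)(c1ccccc1)[CH:5]=[N+:6]=[N-:2]`, which is (phenylsulfonyl)diazomethane. Its carbon C5 carries one hydrogen and a phenylsulfonyl group, with the sulfur joined straight to C5 and bearing two oxygens and the phenyl ring. From C5 the chain runs on to N6, which carries the formal plus charge, and then to the end atom N2, which carries the formal minus charge. The other partner is the alkyne `CO[C:7]#[CH:9]`, methoxyacetylene. It is a terminal alkyne: C9 carries a hydrogen, and C7 carries the methoxy group through its oxygen, so that oxygen stands directly on a reacting atom.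

Now follow the labels across the arrow. C5, the carbon with the sulfonyl group, bonds to C9, the alkyne carbon with the hydrogen. N2, the end nitrogen, bonds to C7, the alkyne carbon with the methoxy group. The two ends of the three-atom diazo chain thus close onto the two alkyne carbons, and the product `CO[C:7]1=[CH:9][C@H:5](S(=O)(=O)c2ccccc2)[N:6]=[N:2]1` has a five-membered ring made of C5, N6, N2, C7 and C9.

In the product, C5 has four single bonds, to its hydrogen, the sulfur, N6 and C9, and is drawn as a stereocentre. The ring's carbon-carbon double bond runs between C7 and C9, so the methoxy group ends up on a ring alkene carbon that is also bonded to N2. N2 and N6 are drawn doubly bonded on both sides of the arrow, and the product is drawn with no formal charges. At the saddle point the reacting atoms C5, C9, C7, N2 and N6 form a ring of five atoms.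

How far a bond has come means the share that it has made of its change in Wiberg bond order between the path's two ends; energies are electronic, at B3LYP-D3(BJ)/def2-SVP, in the gas phase, counted from the complex of the two partners. The step has a barrier of 20.1 kcal/mol and a reaction energy of -59.0 kcal/mol. The saddle point in numbers: C5-C9 2.23 Å (bond order 0.29) and N2-C7 2.48 Å (bond order 0.21). At the saddle point the two forming bonds have come 23% of their way on the mean; its class, 233 steps computed alike, has a median of 27%, with eight of ten from 23% to 30%: this step lies at the lower edge of that span, within a point of its end. These steps split at their median reaction energy, -44.0 kcal/mol: the more downhill half has its saddle points at a median of 25%, the other half at 28%: in this class the bonds have come less far at the saddle points of the more downhill steps; this step is of the more downhill half. Its class beside two others computed alike, in the order of their median reaction energies; each gives that median and the median of how far the bonds have come at the saddle points: this step's own class, 233 steps: -44.0 kcal/mol, 27%; 68 steps of the kind a [2+2] cycloaddition of two ketenes to a cyclobutane-1,3-dione: -27.8 kcal/mol, 39%; 58 steps of the kind a 1,5-electrocyclisation of a vinyldiazo compound to a 3H-pyrazole: -2.4 kcal/mol, 41%. A next step of this step's class has 4 points to allow for around the class's median: eight of ten or more of its steps keep within that; less far the more downhill that next step is. At the more reliable ωB97M-V/def2-TZVP the median reaction energy for the 1,5-electrocyclisation of a vinyldiazo compound to a 3H-pyrazole would be about -9 kcal/mol in place of -2.4 kcal/mol.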